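The 3,3-dimethylbutyl member: `CC(C)(C)[CH2:1][CH2:2][O:6][C:4](C(F)(F)F)=[O:5]>>CC(C)(C)[CH:1]=[CH2:2].FC(F)(F)[C:4](=[O:6])[OH:5]`. The 2-(methoxycarbonyl)ethyl member: `COC(=O)[CH2:1][CH2:2][O:6][C:4](C(F)(F)F)=[O:5]>>COC(=O)[CH:1]=[CH2:2].FC(F)(F)[C:4](=[O:6])[OH:5]`. Taken from left to right as drawn, each of the two reactions is an ester pyrolysis (syn elimination of an acid from a carboxylic or carbonic ester).

The single change between the two structures lies in the substituent on C1: the 3,3-dimethylbutyl member bears a tert-butyl group there, and the 2-(methoxycarbonyl)ethyl member bears a methoxycarbonyl group, attached through its carbonyl carbon. On the left-hand side of each reaction stands one molecule, a trifluoroacetate ester. C2 of this ester is joined through O6 to the acyl carbon C4, which carries the carbonyl oxygen O5 and a trifluoromethyl group, and H1 sits on C1. On the right-hand side stand two molecules: an alkene holding C1 and C2, and trifluoroacetic acid holding C4, O5, O6 and H1. The bond changes are the same for both members. H1-O5 forms, and H1-C1 and C2-O6 break. C1-C2 rises to a double bond, O6-C4 rises to a double bond, and C4-O5 drops to a single bond. In the acid, O5 is the hydroxyl oxygen and O6 the carbonyl oxygen. The changed group sits on C1 on both sides: on the left-hand side it shares C1 with H1 and stands next to C2, the carbon bonded to O6; on the right-hand side it is a substituent on the double bond.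

The four reaction energies are electronic energies, computed at B3LYP-D3(BJ)/def2-SVP; a difference of 1.0 kcal/mol or less is too close to call; above that, the lower reaction energy is the more negative or less positive one; for both members the reaction energy is taken between the separate, relaxed molecules of the two sides, right-hand side less left-hand side; in the solvent model no structure is relaxed again: reactants and products stand as optimised in the gas phase. Taken in the gas phase, the reaction energy is 22.2 kcal/mol in the 3,3-dimethylbutyl member's case and 20.9 kcal/mol in the 2-(methoxycarbonyl)ethyl member's; the difference comes to 1.3 kcal/mol, and the lower value belongs to the 2-(methoxycarbonyl)ethyl member. For the reaction energy in a conductor-like polarizable continuum model of toluene the calculation returns 20.4 kcal/mol for the 3,3-dimethylbutyl member and 19.0 kcal/mol for the 2-(methoxycarbonyl)ethyl member; the difference comes to 1.4 kcal/mol, and the lower value belongs to the 2-(methoxycarbonyl)ethyl member. The 2-(methoxycarbonyl)ethyl member's reaction energy less the 3,3-dimethylbutyl member's equals the energy of an exchange on paper, in which the 2-(methoxycarbonyl)ethyl member's reaction runs forwards and the 3,3-dimethylbutyl member's backwards. On going from the gas phase to the conductor-like model of toluene the reaction energy of the 3,3-dimethylbutyl member shifts by -1.8 kcal/mol, the one of the 2-(methoxycarbonyl)ethyl member by -1.9 kcal/mol; with its sign, the difference is -1.3 kcal/mol before and -1.4 kcal/mol after the change, 0.1 kcal/mol apart. From 220 reactions of this class 204 pairs were formed and counted: this change of medium shifts a reaction energy by 1.7 kcal/mol and the difference within a pair by 0.2 kcal/mol, median sizes; in eight pairs out of ten the difference changes by at most 0.4 kcal/mol; for the 128 pairs that can be ranked in the gas phase, the ranking in the conductor-like model of toluene is the same in 124, reversed in none and too close to call in 4; this pair is one of the pairs counted for the class. For one more pair from the class, the difference in the gas phase is kept as the estimate in the conductor-like model of toluene, with 0.4 kcal/mol either way covering eight cases out of ten; the ranking is kept in 124 of 128 ranked pairs; single reaction energies are shifted at least twice as much, 1.7 kcal/mol against 0.2 kcal/mol in the median; the accuracy of the continuum model is not what these counts test. The rule, applied to this pair, misses by 0.1 kcal/mol, within the 0.4 kcal/mol allowed; in the gas phase as in the conductor-like model of toluene, the lower reaction energy belongs to the 2-(methoxycarbonyl)ethyl member.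

How often such an estimate holds was counted on some computed cases of the class; for further cases it may hold less often.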